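`COC(=O)[CH2:3][C:2]1([N+:8](=[O:4])[O-:6])CCCC1`

C2 is a ring carbon that carries the nitro group through N8, and it has no hydrogen of its own. Its neighbour C3 is a methylene carbon that carries the ester group, and H3 is one of the two hydrogens on C3. The nitro group has O6 on N8, an oxygen drawn with a formal negative charge. The step as drawn is `COC(=O)[CH2:3][C:2]1([N+:8](=[O:4])[O-:6])CCCC1>>COC(=O)[CH:3]=[C:2]1CCCC1.[N:8](=[O:4])[OH:6]`. The step drawn here, read from left to right, is a five-centre loss of nitrous acid from a nitroalkane. H3 moves from C3 to O6, so H3-C3 breaks and H3-O6 forms. C2-N8 breaks in the same step, and C3-C2 rises to a double bond. The transition state is s-cis: the carbonyl oxygen of the ester group stands on the same side of its bond to C3 as the forming double bond C3-C2.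

How high does this one saddle point stand, from which starting point is the height counted, and what becomes of the number from one level to another? Unless something else is named, an energy here is an electronic energy at ωB97M-V/def2-TZVP on geometries from B3LYP-D3(BJ)/def2-SVP in the gas phase and a barrier is counted from the reactant at its lowest located minimum. For this molecule the calculation gives a barrier of 41.6 kcal/mol above the reactant at its lowest located minimum, in electronic energy at ωB97M-V/def2-TZVP//B3LYP-D3(BJ)/def2-SVP in the gas phase. Only one molecule stands on the left of the arrow, and the path has a starting point of its own at its reactant end. That end of the path gives a barrier of 41.6 kcal/mol above the minimum at the reactant end of the path, in electronic energy at ωB97M-V/def2-TZVP//B3LYP-D3(BJ)/def2-SVP in the gas phase.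

Now the level of theory, with the structures held fixed. Level after level on the same structures (the saddle point and the minima on both sides, from B3LYP-D3(BJ)/def2-SVP), the barrier in electronic energy above the reactant at its lowest located minimum in the gas phase reads 37.9 kcal/mol at B3LYP-D3(BJ)/def2-SVP, 43.0 kcal/mol at M06-2X/6-311+G(d,p), 38.8 kcal/mol at PBE0-D3(BJ)/def2-TZVP, 41.1 kcal/mol at ωB97X-D/6-311+G(d,p) and 41.6 kcal/mol at ωB97M-V/def2-TZVP. Each entry can also be set against the level that supplied the geometries. Going from B3LYP-D3(BJ)/def2-SVP to M06-2X/6-311+G(d,p)//B3LYP-D3(BJ)/def2-SVP, in electronic energy in the gas phase, raises the barrier, counted from the reactant at its lowest located minimum, by 5.1 kcal/mol. In the same comparison, going from B3LYP-D3(BJ)/def2-SVP to ωB97X-D/6-311+G(d,p)//B3LYP-D3(BJ)/def2-SVP, in electronic energy in the gas phase, raises the barrier, counted from the reactant at its lowest located minimum, by 3.2 kcal/mol. A third pair remains: going from B3LYP-D3(BJ)/def2-SVP to PBE0-D3(BJ)/def2-TZVP//B3LYP-D3(BJ)/def2-SVP, in electronic energy in the gas phase, moves the barrier, counted from the reactant at its lowest located minimum, by 0.9 kcal/mol: the two values count as about the same.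

Where does the step lead? The step has a 13.1 kcal/mol reaction energy between the minima at the two ends of the path, in electronic energy at ωB97M-V/def2-TZVP//B3LYP-D3(BJ)/def2-SVP in the gas phase. The path shows a 15.2 kcal/mol reaction energy between the minima at the two ends of the path, in electronic energy at B3LYP-D3(BJ)/def2-SVP in the gas phase.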